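`Fc1ccccc1-c1cc[n:4]cc1.C[C:9](=[O:2])[O:6][OH:8]`

Two ring carbons, each bearing one hydrogen, flank the reacting nitrogen N4; on the other partner, the methyl-bearing carbon C9 is bonded to O6, and O8, which carries H8, stands on O6: `Fc1ccccc1-c1cc[n:4]cc1.C[C:9](=[O:2])[O:6][OH:8]>>Fc1ccccc1-c1cc[n+:4]([O-:8])cc1.C[C:9]([OH:2])=[O:6]`. The step drawn here, read from left to right, is an oxidation of a pyridine at nitrogen to its N-oxide by a peracid.

The left side holds two molecules. The first is a pyridine whose six-membered ring is joined, at the carbon para to the nitrogen, to a fluorinated benzene ring, with the fluorine on a carbon ortho to the junction between the two rings. The second is peracetic acid, with O2 as its carbonyl oxygen and a peroxide link between O6 and O8. The right side also holds two molecules. One is the N-oxide of the pyridine, in which N4 bears O8, with a formal positive charge on N4 and a formal negative charge on O8. The other is acetic acid, which carries the former H8 on O2. N4-O8 is a new bond, and H8-O2 is a new bond as well. O8-H8 is lost, and O8-O6 is lost. O8 passes from O6 to N4, and H8 passes from O8 to O2. At the carbon of the acid, C9-O2 drops to a single bond and O6-C9 rises to a double bond.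

Both levels are run on one set of geometries, from B3LYP-D3(BJ)/def2-SVP; the energies are electronic, in the gas phase; reaction energies are differences between the separate, relaxed molecules of the two sides. This step's reaction energy is -26.5 kcal/mol at B3LYP-D3(BJ)/def2-SVP and -25.4 kcal/mol at B3LYP-D3(BJ)/def2-TZVP; that is a shift of +1.1 kcal/mol. Over 58 counted steps of this class, shifts run from +0.8 kcal/mol to +1.5 kcal/mol in eight cases of ten, with a median of +0.9 kcal/mol; this step, one of those counted, lies inside that span. As to a further step of the class, add 0.9 kcal/mol to the value at B3LYP-D3(BJ)/def2-SVP, and the result estimates that step's reaction energy at B3LYP-D3(BJ)/def2-TZVP, give or take 0.6 kcal/mol (how far that span reaches from its median); it is the shift's spread that the margin measures: how near either level comes to the true value is another matter. On this step: -26.5 kcal/mol plus 0.9 kcal/mol gives -25.6 kcal/mol; the calculation at B3LYP-D3(BJ)/def2-TZVP has -25.4 kcal/mol, 0.2 kcal/mol away, inside the margin.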